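What barrier does the step `O(C)C(=O)c1ccc(cc1)[C@@H]1N(Cc2oc(cc2)-c2cc[cH:3][cH:8][c:7]2[N+](=O)[O-])CCC1.F[C:1](F)F>>C1(=CC=[CH:3][C@@H:8]([C:7]1[N+]([O-])=O)[C:1](F)(F)F)c1ccc(o1)CN1CCC[C@@H]1c1ccc(cc1)C(OC)=O` have, and how long is the new bond C8-C1 at its transition state?

The forecaster reasoned that an electrophilic trifluoromethyl radical would add to C8 and leave a radical spread over the six-membered ring. The drawing shows an addition of a small carbon radical to a carbon of a six-membered aromatic ring. In the substrate, C8 carries a hydrogen and stands between C3 and C7, and C7 carries the nitro group.

The forecaster thought that the new bond would take C8 out of the aromatic system and that the unpaired electron would spread over C7, C3 and the ring carbon para to C8. Additions of this radical to simple arenes were expected to have small electronic barriers, because the new carbon-carbon bond should be strong and the radical's low-lying singly occupied orbital should interact well with the ring's filled orbitals. The forecaster argued that two effects of the nitro group would pull against each other. Its electron withdrawal should make the ring poorer for an electrophilic radical and should raise the barrier slightly. Spin on C7 should spread into the nitro group, and that should lower the barrier. The forecaster judged that the furan-bearing ring carbon would offer little direct help, since it should sit at a node of the spin distribution. The main part of the free energy barrier was expected to come from the entropy lost when two separated species combine at the standard state. The step was expected to be early and exothermic, so the transition state should be reactant-like; the forecaster concluded that the forming bond at C8 should remain long.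

For the energies, gas-phase free energy (298 K, 1 atm, low modes treated after Grimme) is meant, measured from the separated molecules. Behind structures and energies stands OrbMol v2 (a neural network potential).

For the two sides of the step, the calculation gives a reaction energy that comes to -9.7 kcal/mol between the separate, relaxed molecules of both sides. This addition carries a barrier that comes to 16.5 kcal/mol. The blind forecast of 13.0 kcal/mol for the barrier proved 3.5 kcal/mol too low. The path was traced from one initial conformer.

Next come the geometries. The two ring bonds at C8 show a C8-C7 length of 1.38 Å at the path's reactant end and C3-C8 at 1.38 Å at the reactant end. The optimised saddle point shows C8-C7 of length 1.41 Å at the saddle and C3-C8 at 1.41 Å at the saddle point. The radical adduct has C8-C7 at 1.50 Å at the path's end and C3-C8 at 1.49 Å at the path's end. The new bond stands as C8-C1 at 1.53 Å in the path's last minimum, beside C8-C1 measuring 2.18 Å in the transition structure. The guess of 2.30 Å for C8-C1 was 0.12 Å too long. The potential was trained to match ωB97M-V/def2-TZVPD. One shift fitted to DFT on related steps raised the energy of the separated reactants by four tenths of a kcal/mol.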